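The problem as set: for the step `C[C:8](C)(C)[CH:7]1N=C(N)[NH+:4]=[C-:2]1>>C[C:8](C)(C)[c:2]1[nH:4]c(N)n[cH:7]1`, how high is the barrier, and how long are the two bonds to the migrating carbon, C8-C2 and C8-C7, at the transition state? The convention of the answer is this: unless something else is named, an energy here is an electronic energy at B3LYP-D3/TZVP in the gas phase, and a barrier is counted from the reactant as the data set optimised it on its own. The RGD1 data set reports no path followed from this saddle point at a DFT level; it assigned the saddle point to this reaction with a trained classifier; the energies, at B3LYP-D3/TZVP, are the set's own, and the bond orders and charges are ours, at B3LYP-D3(BJ)/def2-SVP on the set's geometries.

The solution begins with the drawn structures. The reactant `C[C:8](C)(C)[CH:7]1[C-:2]=[NH+:4]C(N)=N1` is a five-membered ring in which C7 carries one hydrogen and the tert-butyl group, whose quaternary carbon is C8. Its ring neighbour C2 is drawn with a formal negative charge, beside N4, which is drawn with a formal positive charge and one hydrogen. In the product `C[C:8](C)(C)[c:2]1[cH:7]nc(N)[nH:4]1` the tert-butyl group stands on C2, and C7 keeps its hydrogen. Between the two pictures C8-C7 breaks and C8-C2 forms. C2 and C7 are ring neighbours, so the three reacting atoms make a ring of three at the saddle point, and the step is a shift of the alkyl group from one carbon to the next.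

The first question is how much energy the rearrangement sets free. The forecaster reasoned that the reactant ring is charge-separated and that the product ring is an especially stable one. The product would therefore lie well below the reactant, and the saddle point was expected to come early. The calculation gives a reaction energy in electronic energy at B3LYP-D3/TZVP in the gas phase (between the molecules of the two sides, each as the data set optimised it on its own) that comes to -44.7 kcal/mol.

The second question is the height of the barrier. The forecaster pictured C2 as a carbene-like centre, to which an alkyl group would shift through a bridged arrangement of three centres. It reasoned that a tertiary carbon should migrate readily, since it could bear some positive character while bridging. The forecaster argued that donation from the neighbouring nitrogen should stabilise the accepting carbon, so that the shift would cost more than at a bare carbene. Weighing this against the driving force, the forecaster expected a barrier of middling height. For this case the calculation gives a barrier of 29.6 kcal/mol in electronic energy at B3LYP-D3/TZVP in the gas phase (above the reactant as the data set optimised it on its own). On the barrier: the blind forecast of 22.0 kcal/mol for the barrier in electronic energy at B3LYP-D3/TZVP in the gas phase (above the reactant as the data set optimised it on its own) came out 7.6 kcal/mol too low. For the way back the calculation gives a reverse barrier of 74.3 kcal/mol in electronic energy at B3LYP-D3/TZVP in the gas phase (above the product as the data set optimised it on its own).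

The third question is the geometry of the three-membered ring. From an early saddle point the forecaster expected the breaking bond to be stretched only moderately, and it expected the forming bond to be still long. The saddle point of the calculation shows C8-C2 at 2.14 Å and C8-C7 at 2.09 Å at the transition state. On the forming bond: the forecast of 2.12 Å for C8-C2 came out 0.02 Å too short, which counts as a hit. On the breaking bond: the forecast of 1.90 Å for C8-C7 came out 0.19 Å too short.

What remains is how the bonding is shared out at the saddle point. On the terms: by bond order is meant the Wiberg bond order in the IAO basis, by charge the IAO charge, at B3LYP-D3(BJ)/def2-SVP on the data set's geometries. The bridging carbon shows a bond order of 0.36 for C8-C2 at the transition state and a bond order of 0.41 for C8-C7. On the position of the saddle point: the two forming and breaking bonds have made 46% of their change in bond order on average, and this is a central transition state. The charges there come out as 0.12 e on C8 at the transition state and -0.26 e on C2.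

In short: a barrier of 29.6 kcal/mol in electronic energy at B3LYP-D3/TZVP in the gas phase (above the reactant as the data set optimised it on its own); C8-C2 at 2.14 Å and C8-C7 at 2.09 Å at the transition state.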